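You want the bonds that have to be made and broken, named by their atom labels, and you can read them off the reaction as drawn: `C[C:3]#[N+:8][CH2-:2].COC(=O)O[CH:5]=[CH2:4]>>COC(=O)O[C@H:5]1[CH2:2][N:8]=[C:3](C)[CH2:4]1`. As drawn, from left to right, this step is a 1,3-dipolar cycloaddition of a nitrile ylide to an alkene.

Which bonds are new on the product side? Two: C3-C4 and C2-C5. Which are gone? No pair of atoms bonded on the left comes apart on the right. Instead, the C4-C5 double bond drops to a single bond, and N8, triply bonded to C3 in the ylide, is doubly bonded to C3 in the product.

What are the molecules? On the left you have the nitrile ylide, a chain of C3, N8 and C2 with a positive formal charge on N8 and a negative one on C2, and the alkene, methyl vinyl carbonate. On the right you have one neutral molecule, a cyclic imine with a five-membered ring of four carbons and one nitrogen.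

And what sits at the reacting atoms? C3 carries a methyl group, C2 and C4 two hydrogens each, and C5 one hydrogen and the oxygen of the methyl carbonate group. In the product, C5 is a stereocentre, drawn with one configuration.

The energies are electronic, in the gas phase; each reaction energy is taken between the separate, relaxed molecules of the two sides; both levels are run on one set of geometries, from B3LYP-D3(BJ)/def2-SVP. This step's reaction energy is -76.5 kcal/mol at M06-2X/def2-TZVP and -80.5 kcal/mol at ωB97M-V/def2-TZVP, a shift of -4.0 kcal/mol. Among the 262 steps counted for this class, the median shift is -3.8 kcal/mol and eight of ten fall between -4.3 kcal/mol and -3.4 kcal/mol; this step is among those counted and lies inside that span. With a further step of this class in hand, the estimate of the reaction energy at ωB97M-V/def2-TZVP is the value at M06-2X/def2-TZVP less 3.8 kcal/mol, allowing 0.5 kcal/mol, as far as that span reaches from the median; that margin is on the change of level alone. Worked on this step, -76.5 kcal/mol less 3.8 kcal/mol makes -80.3 kcal/mol, where ωB97M-V/def2-TZVP gives -80.5 kcal/mol; the difference, 0.2 kcal/mol, is inside the margin.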